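`CC(C)(C)O[C:5]1=[C:7](F)[C:1](=[O:9])[C:3](=[O:4])[O:6]1>>CC(C)(C)O[C:5]([C:7](F)=[C:1]=[O:9])=[O:6].[C-:3]#[O+:4]`

`Fc1ccc([C:5]2=[C:7](F)[C:1](=[O:9])[C:3](=[O:4])[O:6]2)cc1>>[O+:4]#[C-:3].Fc1ccc([C:5](=[O:6])[C:7](F)=[C:1]=[O:9])cc1`

The two reactions drawn here belong to one class: read from left to right, each is a loss of carbon monoxide from a furan-2,3-dione to an alpha-oxoketene.

The tert-butoxy member and the 4-fluorophenyl member share one core: a five-membered ring running C1, C3, O6, C5, C7 and back to C1. C1 and C3 are neighbouring ring carbonyl carbons, with O9 on C1 and O4 on C3. O6 is the ring oxygen, C5 and C7 are joined by the ring's carbon-carbon double bond, and C7 carries a fluorine. The bond changes are the same in both members. O6-C3 breaks, C3-C1 breaks and C3-O4 rises to a triple bond, so C3 departs with O4 as carbon monoxide and the ring opens. No new bond between separate atoms forms as drawn; the remaining atoms rearrange the bonds they already have. O6-C5 rises to a double bond, and O6 ends as a carbonyl oxygen on C5. C7-C5 drops to a single bond. C1-C7 rises to a double bond, and C7, C1 and O9 end as the ketene unit. The one group that differs sits directly on C5, an atom with two changing bonds and the ring neighbour of O6: a tert-butoxy group, bound through its oxygen, in the tert-butoxy member, and a 4-fluorophenyl ring, bound through a ring carbon, in the 4-fluorophenyl member. Each reaction gives carbon monoxide and an open-chain alpha-oxoketene. The carbonyl at C5 is an ester in the tert-butoxy member and a ketone in the 4-fluorophenyl member.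

Gaps of 1.0 kcal/mol or less are left uncalled; no structure is optimised anew in the solvent model: the geometries are the gas-phase ones; a barrier means, for both members, the height above the reactant at its lowest located minimum; every barrier below is an electronic energy at B3LYP-D3(BJ)/def2-SVP.

The tert-butoxy member's barrier stands at 22.0 kcal/mol and the 4-fluorophenyl member's at 35.9 kcal/mol in the gas phase: the two lie 13.9 kcal/mol apart, and the tert-butoxy member has the lower barrier.

In a conductor-like polarizable continuum model of toluene one finds a barrier of 24.3 kcal/mol for the tert-butoxy member and of 37.7 kcal/mol for the 4-fluorophenyl member: the tert-butoxy member has the lower one, by 13.4 kcal/mol.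

Between the gas phase and the conductor-like model of toluene the two barriers move by +2.3 kcal/mol (the tert-butoxy member) and +1.8 kcal/mol (the 4-fluorophenyl member); taken as the 4-fluorophenyl member's barrier less the tert-butoxy member's, the gap is +13.9 kcal/mol in the gas phase and +13.4 kcal/mol in the conductor-like model of toluene, a move of 0.5 kcal/mol.

Taking the counted pairs of the class together, 345 pairs of 238 reactions, a gap moves by 0.2 kcal/mol in the median where a barrier moves by 1.6 kcal/mol (sizes alone), and by 0.5 kcal/mol or less in eight pairs of ten; where the gap is called in the gas phase, in 196 pairs, the order holds in the conductor-like model of toluene in 185, turns in none and is too close to call in 11; this pair is one of those counted.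

As for a further pair of this class, the gap in the conductor-like model of toluene is usually found within 0.5 kcal/mol of the gap in the gas phase; the barriers themselves move at least twice as far: 1.6 kcal/mol in the median against 0.2 kcal/mol; the 0.5 kcal/mol comes from the spread of the gaps' moves and holds nothing of the error of the continuum model.

Worked on this pair: a move of 0.5 kcal/mol, within the 0.5 kcal/mol that eight of ten keep; and the order stands: the lower barrier is the tert-butoxy member's in the gas phase and in the conductor-like model of toluene.

How often such an estimate holds was counted on some computed cases of the class; for further cases it may hold less often.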